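`O=[C:8]([CH:3]=[N+:4]=[N-:1])[CH2:2]C1OCCO1>>[N:1]#[N:4].O=[C:8]=[CH:3][CH2:2]C1OCCO1`

`O=[C:8]([CH:3]=[N+:4]=[N-:1])[CH2:2]c1ccoc1>>[N:1]#[N:4].O=[C:8]=[CH:3][CH2:2]c1ccoc1`

Taken from left to right as drawn, the one reaction is a Wolff rearrangement and so is the other.

One group tells these two apart. The 1,3-dioxolan-2-yl member carries a saturated five-membered ring with two oxygens, joined through the ring carbon between those oxygens; the 3-furyl member carries a furan ring, joined through a ring carbon that is not next to its oxygen. On the left-hand side of each reaction stands one molecule, a diazo ketone: the carbonyl carbon C8 is bonded to the methylene carbon C2 and to C3, and C3 bears the diazo unit, with N4 on C3 and N1 at the end. On the right-hand side stand two molecules: nitrogen, made of N1 and N4, and a ketene, in which C8 carries the oxygen and C3. The same bonds change in both reactions. C2-C3 forms, C2-C8 breaks and C3-N4 breaks. C8-C3 rises to a double bond, and N4-N1 rises to a triple bond. The changed group sits directly on C2, so it stands on an atom whose bonds change: on the left-hand side C2 holds it alongside C8, on the right-hand side alongside C3.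

Either member's reaction energy is a difference between the separate, relaxed molecules of the two sides: right-hand side less left-hand side; the same structures, those optimised in the gas phase, are used in both media; the level B3LYP-D3(BJ)/def2-SVP and electronic energy are common to the four reaction energies; reaction energies are ranked with their signs, the more negative being the lower, and not ranked at 1.0 kcal/mol or less apart. The 1,3-dioxolan-2-yl member's reaction energy in the gas phase amounts to -23.7 kcal/mol, the 3-furyl member's to -20.9 kcal/mol; the two differ by 2.8 kcal/mol, with the 1,3-dioxolan-2-yl member the lower. Taken in a conductor-like polarizable continuum model of acetonitrile, the reaction energy is -20.9 kcal/mol in the 1,3-dioxolan-2-yl member's case and -18.2 kcal/mol in the 3-furyl member's; the 1,3-dioxolan-2-yl member's reaction energy is the lower of the two, by 2.7 kcal/mol. Subtracting the 1,3-dioxolan-2-yl member's reaction energy from the 3-furyl member's gives the energy of a formal exchange: the 3-furyl member's reaction forwards, the 1,3-dioxolan-2-yl member's backwards. The 1,3-dioxolan-2-yl member's reaction energy shifts by +2.8 kcal/mol between the gas phase and the conductor-like model of acetonitrile; the 3-furyl member's shifts by +2.7 kcal/mol; that takes the difference from +2.8 kcal/mol to +2.7 kcal/mol: a change of 0.1 kcal/mol. In this class, where 135 pairs of 108 reactions are counted, the median shift of a reaction energy is 2.5 kcal/mol in size, the median change of a difference 0.6 kcal/mol; eight in ten differences change by 1.0 kcal/mol or less; 63 pairs can be ranked in the gas phase, and in the conductor-like model of acetonitrile the ranking is unchanged in 50, reversed in none and lost, as too close, in 13; this pair was itself counted. On a further pair from this class, carry the difference in the gas phase over unchanged; eight times out of ten the difference in the conductor-like model of acetonitrile lies within 1.0 kcal/mol of that; of the 63 ranked pairs the ranking survives in 50; single reaction energies are shifted at least twice as much, 2.5 kcal/mol against 0.6 kcal/mol in the median; the 1.0 kcal/mol reflects how the differences scatter, not how accurate the continuum model is. Held against that rule, this pair's difference changes by 0.1 kcal/mol, within the rule's 1.0 kcal/mol; the ranking is the same both times: the 1,3-dioxolan-2-yl member lies lower in the gas phase and in the conductor-like model of acetonitrile.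

How often such an estimate holds was counted on some computed cases of the class; for further cases it may hold less often.

On the same geometries the more reliable ωB97M-V/def2-TZVP gives gas-phase reaction energies of -35.3 kcal/mol for the 1,3-dioxolan-2-yl member and -32.1 kcal/mol for the 3-furyl member.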